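Which bonds have to be made and broken in `F[C:5]1(CC2CCCC2)[N:6]=[N:4]1>>F[C:5]CC1CCCC1.[N:6]#[N:4]`? C5-N6 and C5-N4 have to break, and no pair of atoms that stood apart has to be joined. As drawn, from left to right, this step is a loss of dinitrogen from a diazirine to a carbene.

What is the reactant? `F[C:5]1(CC2CCCC2)[N:6]=[N:4]1` is a three-membered ring of one carbon and two nitrogen atoms, with a double bond between the two nitrogens. Its ring carbon is C5 and its nitrogens are N6 and N4, which carry nothing beyond their ring bonds.

What sits on C5 outside the ring? C5 bears a fluorine atom and a methylene group, and the other end of that methylene group is joined to a cyclopentane ring, five carbons with no heteroatom among them.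

How many molecules stand on each side? One stands on the left and two on the right.

What is new in those two? N6-N4 is drawn double in the reactant and triple in `N#N`, a molecule of its own. C5 in `F[C]CC1CCCC1` now has two bonds, one to fluorine and one to the methylene carbon, and bears no formal charge as drawn.

Both barriers count from the reactant at its lowest located minimum, at B3LYP-D3(BJ)/def2-SVP, with geometries and harmonic frequencies of that level, as an ideal gas at 298.15 K and 1 atm; in this class one molecule passes through the saddle point. The Gibbs free energy of activation is the electronic barrier plus the changes in zero-point energy and thermal enthalpy, plus the entropy term, which is minus the temperature times the change in entropy. The correction of -2.6 kcal/mol carries this step's electronic barrier, 36.0 kcal/mol, to the barrier in free energy, 33.4 kcal/mol. One molecule keeps its translation and nearly all its rotation: the entropy term alone comes to -0.5 kcal/mol. Over 106 counted steps of the class: a median correction of -2.3 kcal/mol, -3.0 kcal/mol to -1.3 kcal/mol for four in five; this step's correction lies inside that range. To estimate a further step of this class, take 2.3 kcal/mol off its electronic barrier and expect to be within 1.0 kcal/mol, as for at least four in five counted steps. For this step the median correction gives 33.7 kcal/mol, the computed barrier 33.4 kcal/mol: a gap of 0.3 kcal/mol, inside the margin.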